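Look at the step on the board with me, and read it from left to right: `CC(C)/[CH:4]=[S+:1]/[O-:5].COC(=O)CC[C:2]#[CH:9]>>COC(=O)CC[C:2]1=[CH:9][O:5][S:1][C@@H:4]1C(C)C`.

The forecaster thought that the molecule with sulfur would act as a three-atom dipole with C4 and O5 as its ends, and that the alkyne would supply C2 and C9. The step drawn here, read from left to right, is a 1,3-dipolar cycloaddition of a sulfine (a thiocarbonyl oxide) to an alkyne. Partner A is `CC(C)/[CH:4]=[S+:1]/[O-:5]`, which bears S1, C4 and O5, and partner B is `[CH:9]#[C:2]CCC(=O)OC`, which bears C2 and C9.

What can you read off the drawing before any thinking about energy? C4 carries the isopropyl group, C2 carries the chain with the ester group, and C9 carries a hydrogen. Two bonds form, C4-C2 and O5-C9. C4-S1 drops to a single bond, and C2-C9 drops from a triple to a double bond. The product is a ring of five atoms, with sulfur and oxygen next to each other.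

So how hard should this be? The forecaster reasoned that the ester group would be too remote to exert any electronic influence on C2 or C9. It thought that neither partner would be strongly polarized. It argued that an alkyne would pay a price for bending toward the saddle point. The forecaster reasoned that turning two molecules into one would add a further cost in free energy. It concluded that all of these would weigh on the barrier.

And the distances at the saddle point? The forecaster reasoned that C4 would carry most of the nucleophilic character and that O5 would be the poorer bond-former toward carbon. So it expected the C4-C2 distance to be shorter than the O5-C9 distance.

Where on the path should that saddle point sit? The forecaster pictured it as central between reactants and product, with the pi bonds partly unwound.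

Hold on to those expectations while we turn to the calculation. Here is the footing for every energy you will hear: what follows is free energy (low modes after Grimme, 1 M) at ωB97M-V/def2-TZVP on geometries from B3LYP-D3(BJ)/def2-SVP in the gas phase wherever nothing else is named, with each barrier counted from the separated molecules. How high is the climb you have to pay for? The calculation gives a 36.5 kcal/mol barrier in free energy (low modes after Grimme, 1 M) above the separated molecules at ωB97M-V/def2-TZVP//B3LYP-D3(BJ)/def2-SVP in the gas phase. The blind forecast of 33.0 kcal/mol for the barrier in free energy (low modes after Grimme, 1 M) above the separated molecules at ωB97M-V/def2-TZVP//B3LYP-D3(BJ)/def2-SVP in the gas phase lies 3.5 kcal/mol under the calculated value. What do you get for the overall step? You get a reaction energy in free energy (low modes after Grimme, 1 M) between the separate, relaxed molecules of the two sides at ωB97M-V/def2-TZVP//B3LYP-D3(BJ)/def2-SVP in the gas phase that comes to -34.3 kcal/mol.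

Now go to the saddle point itself and take a ruler to the carbon end of the new ring. The optimised structure has C4-C2 measuring 2.25 Å at the transition state. The forecast of 2.15 Å for C4-C2 is 0.10 Å shorter than the calculated value and counts as a hit. What about the oxygen end? There you find O5-C9 measuring 2.12 Å. The forecast of 2.35 Å for O5-C9 is 0.23 Å longer than the calculated value. The expectation that the C4-C2 distance would be shorter than the O5-C9 distance does not hold. Put the finished ring next to these two distances: it has C4-C2 measuring 1.52 Å at the product end of the path and O5-C9 measuring 1.36 Å.

Which pair of frontier orbitals should you look at across the two partners? Here, the gap from the HOMO of partner A to the LUMO of partner B at B3LYP-D3(BJ)/def2-SVP, 6.8 eV, is larger than the gap from the HOMO of partner B to the LUMO of partner A at B3LYP-D3(BJ)/def2-SVP, 5.4 eV.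

Next, how does the path itself run? The path runs in one stage, and along the path C4-C2 and O5-C9 change together.

How far have the bonds come at the saddle point? You need one definition for that: the bond orders are of Wiberg's kind, in the IAO basis and the charges are IAO charges, at B3LYP-D3(BJ)/def2-SVP. Take the two new bonds: the bond order of C4-C2 at the transition state, 0.33, and that of O5-C9, 0.32, are about the same. The bonds already present in the partners show a C4-S1 bond order of 1.35 at the transition state, a C2-C9 bond order of 2.48 and an S1-O5 bond order of 1.15. Now turn those orders into progress along the change: C4-C2 stands at 33% of its change in bond order, and O5-C9 stands at 28% of its change in bond order. On average the two forming bonds stand at 30% of their change in bond order. At the transition state, C4-C2 and O5-C9 are about equally far along, and the calculation puts this as a synchronicity of 0.92 at the transition state.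

So where on the path does the saddle point stand? The blind forecast that the transition state would be central does not hold: the transition state is early.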